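`C[CH2:1]O[C@H:9](C)[O:7]N`

The bonds between C1, C9, O7 and H1 are those to be made and broken in `C[CH2:1]O[C@H:9](C)[O:7]N>>C[C@H:1]1O[C@@H:9]1C.N[OH:7]`. The class of this step gathers steps that start from one molecule, drawn from two public data sets and recomputed alike, in each of which, as here, a carbon-carbon bond forms, a hydrogen-oxygen bond forms, a carbon-hydrogen bond breaks and a carbon-oxygen bond breaks. For the class it counts which bonds change and which of them share an atom, nothing else in the molecule; no member has more than 10 non-hydrogen atoms. The reactant `C[CH2:1]O[C@H:9](C)[O:7]N` is a neutral open chain. C1 is the methylene carbon of an ethoxy group: it bears a methyl group, H1, a second hydrogen and the unlabelled oxygen. That oxygen bridges C1 to C9, the one stereocentre drawn in the reactant. C9 bears a methyl group, one hydrogen, the bridging oxygen and O7, and O7 carries an amino group. C1-H1 breaks and C9-O7 breaks, parting H1 from C1 and parting O7 and its amino group from C9. At the saddle point the reacting atoms C1, H1, O7 and C9 form a ring of four atoms. The new bond O7-H1 gives `NO`, hydroxylamine, whose oxygen now bears H1. The new bond C9-C1 gives `C[C@H:1]1O[C@@H:9]1C`, a dimethyl epoxide: a ring of three atoms made up of C1, C9 and the bridging oxygen, with one methyl group and one hydrogen on each ring carbon and both ring carbons drawn as stereocentres. Electronic energies in the gas phase, barriers from the minimum at the reactant end of the path; both levels on geometries from B3LYP-D3(BJ)/def2-SVP. This step's barrier reads 89.0 kcal/mol at B3LYP-D3(BJ)/def2-SVP and 94.1 kcal/mol at ωB97M-V/def2-TZVP, a move by +5.1 kcal/mol. Eight of ten of the 37 steps of its class computed alike show a move between +0.9 kcal/mol and +3.9 kcal/mol, with a median of +2.1 kcal/mol: this step lies over the upper end of that span. For a next step computed alike expect the barrier at ωB97M-V/def2-TZVP within 1.8 kcal/mol of its barrier at B3LYP-D3(BJ)/def2-SVP plus the class's median: of the steps counted, eight of ten or more bear that out. Taken as it is, this step's barrier at B3LYP-D3(BJ)/def2-SVP misses the one at ωB97M-V/def2-TZVP by 5.1 kcal/mol; the class's median added gives a sum of 91.1 kcal/mol, 3.0 kcal/mol away: outside the allowance. The 37 steps counted include this step.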